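The diene `[CH2:3]=[CH:1][C:5](=[CH2:6])C(F)(F)F` carries the trifluoromethyl group on the internal carbon C5. C5 is double-bonded to the methylene end C6 and joined to C1, which is double-bonded to the second methylene end, C3. The dienophile `[CH2:4]=[C:2](Br)C=O` carries bromine and the aldehyde group on the same carbon, C2, and its other double-bonded carbon, C4, is a methylene end.

Two pairings of these ends are open. In the meta pairing C3-C4 and C6-C2 form, as in the exo meta path `FC(F)(F)[C:5]([CH:1]=[CH2:3])=[CH2:6].O=C[C:2](Br)=[CH2:4]>>O=C[C@:2]1(Br)[CH2:6][C:5](C(F)(F)F)=[CH:1][CH2:3][CH2:4]1`. In the para pairing C3-C2 and C6-C4 form, as in the exo para path `FC(F)(F)[C:5]([CH:1]=[CH2:3])=[CH2:6].O=C[C:2](Br)=[CH2:4]>>O=C[C@:2]1(Br)[CH2:3][CH:1]=[C:5](C(F)(F)F)[CH2:6][CH2:4]1`. In all four paths C1-C5 rises to a double bond, while C3-C1, C5-C6 and C2-C4 each drop to a single bond. Each pairing goes by two names, endo and exo, with the same bonds changing. In every transition state the aldehyde carbonyl group is s-cis to the reacting C2-C4 double bond, and the reacting atoms form a ring of six atoms.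

The forecaster reasoned that the polarised diene would pair C2 with the far end C3. The forecaster argued that the meta paths would bring the bromine and the aldehyde on C2 near the trifluoromethyl group on C5. Both arguments should make the para paths cheaper than the meta paths. The forecaster expected that the aldehyde lying over the diene in the endo arrangement would gain a stabilizing interaction, and that this effect would be the smaller of the two. The forecaster expected that endo para would have the lowest barrier, then exo para, then endo meta, then exo meta.

Unless something else is named, an energy here is an electronic energy at ωB97M-V/def2-TZVP on geometries from B3LYP-D3(BJ)/def2-SVP in the gas phase, and a barrier is counted from the separated molecules. The blind forecast that the barriers would rise in the order the endo para path, the exo para path, the endo meta path and the exo meta path stays open: the calculation does not settle it: in rising order of the barrier in electronic energy above the separated molecules at ωB97M-V/def2-TZVP//B3LYP-D3(BJ)/def2-SVP in the gas phase: the endo meta path, 15.1 kcal/mol, and the endo para path, 15.2 kcal/mol, and the exo meta path, 15.8 kcal/mol, and the exo para path, 16.1 kcal/mol, about the same.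

The four transition states can now be taken one at a time. By bond order is meant the Wiberg bond order in the IAO basis, at B3LYP-D3(BJ)/def2-SVP. The exo para saddle point has lengths of 2.69 Å for C3-C2 and 2.02 Å for C6-C4 at the transition state of the exo para path. C6-C4 has made 47% of its change in bond order, and C3-C2 has made 18% of its change in bond order. At the transition state of the exo para path, C6-C4 is further along than C3-C2.

The endo para saddle point comes with lengths of 2.72 Å for C3-C2 and 2.02 Å for C6-C4 at the transition state of the endo para path. C6-C4 has made 47% of its change in bond order, and C3-C2 has made 18% of its change in bond order. At the transition state of the endo para path, C6-C4 is further along than C3-C2.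

In the meta pairing the bonds in question are C3-C4 and C6-C2, and the exo meta saddle point has lengths of 2.05 Å for C3-C4 and 2.58 Å for C6-C2 at the transition state of the exo meta path. C3-C4 has made 46% of its change in bond order, and C6-C2 has made 21% of its change in bond order. At the transition state of the exo meta path, C6-C2 is less advanced than C3-C4.

The endo meta saddle point shows lengths of 2.06 Å for C3-C4 and 2.60 Å for C6-C2 at the transition state of the endo meta path. C3-C4 has made 46% of its change in bond order, and C6-C2 has made 20% of its change in bond order. At the transition state of the endo meta path, C6-C2 is less advanced than C3-C4.

As for the position of these saddle points along the way, the transition state is early in all four paths.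

Across the four paths the calculation finds a range of 1.0 kcal/mol between the lowest and the highest value of the barrier in electronic energy above the separated molecules at ωB97M-V/def2-TZVP//B3LYP-D3(BJ)/def2-SVP in the gas phase in the series. For the two endo paths, the barrier in electronic energy above the separated molecules at ωB97M-V/def2-TZVP//B3LYP-D3(BJ)/def2-SVP in the gas phase of the endo meta path and that of the endo para path lie 0.1 kcal/mol apart, which counts as about the same. The endo meta path and the endo para path lie too close to name a winner. Within the meta pairing, the barrier in electronic energy above the separated molecules at ωB97M-V/def2-TZVP//B3LYP-D3(BJ)/def2-SVP in the gas phase of the endo meta path and that of the exo meta path lie 0.7 kcal/mol apart, which counts as about the same.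

That leaves the product side: in rising order of the reaction energy in electronic energy between the separate, relaxed molecules of the two sides at ωB97M-V/def2-TZVP//B3LYP-D3(BJ)/def2-SVP in the gas phase: the endo para path, -52.1 kcal/mol, and the exo para path, -52.1 kcal/mol, and the endo meta path, -51.9 kcal/mol, and the exo meta path, -51.9 kcal/mol, about the same.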